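In `CC(C)C[C:5]#[CH:7]` the terminal carbon C7 carries one hydrogen, and C5, its partner in the triple bond, carries a methylene group joined to an isopropyl end. In `C1CO[BH:4]O1` the boron B4 stands in a five-membered ring, bonded to two ring oxygens, and it carries H4. The step as drawn is `CC(C)C[C:5]#[CH:7].C1CO[BH:4]O1>>CC(C)C/[CH:5]=[CH:7]/[B:4]1OCCO1`. The step drawn here, read from left to right, is a hydroboration of an alkyne by a free monomeric borane, boron and hydrogen adding to one side over four centres. Reading the two sides against each other, C7-B4 and C5-H4 are the new bonds, B4-H4 is lost, and C7-C5 is drawn triple on the left and double on the right. The boron ring ends up on C7, the terminal carbon, and the former H4 on C5, the carbon with the chain.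

The saddle point of this step and the minima on both sides were optimised at B3LYP-D3(BJ)/def2-SVP, and every other level named here is a single point on those geometries. How high does the saddle point stand? How far does that number differ from one level to another, and how far does the reaction energy differ? Energies are given in electronic energy at B3LYP-D3(BJ)/def2-SVP in the gas phase and a barrier is counted from the separated molecules, unless something else is named. On this footing the step has a barrier that comes to 30.1 kcal/mol above the separated molecules, in electronic energy at B3LYP-D3(BJ)/def2-SVP in the gas phase.

The single points come next, one functional after another. The same structures with the dispersion term left out carry a barrier that comes to 35.7 kcal/mol above the separated molecules, in electronic energy at B3LYP/def2-SVP//B3LYP-D3(BJ)/def2-SVP in the gas phase. Another functional on the same basis set gives a barrier that comes to 28.3 kcal/mol above the separated molecules, in electronic energy at ωB97X-D/def2-SVP//B3LYP-D3(BJ)/def2-SVP in the gas phase. A single point with both another functional and another basis set gives a barrier that comes to 27.6 kcal/mol above the separated molecules, in electronic energy at PBE0-D3(BJ)/def2-TZVP//B3LYP-D3(BJ)/def2-SVP in the gas phase.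

Now the reaction energies, in the same order of levels. The geometry's own level gives a -52.0 kcal/mol reaction energy between the separate, relaxed molecules of the two sides, in electronic energy at B3LYP-D3(BJ)/def2-SVP in the gas phase. With the dispersion term left out, the minima carry a -48.1 kcal/mol reaction energy between the separate, relaxed molecules of the two sides, in electronic energy at B3LYP/def2-SVP//B3LYP-D3(BJ)/def2-SVP in the gas phase. The second functional on the same basis set gives a -53.8 kcal/mol reaction energy between the separate, relaxed molecules of the two sides, in electronic energy at ωB97X-D/def2-SVP//B3LYP-D3(BJ)/def2-SVP in the gas phase. The last single point gives a -52.5 kcal/mol reaction energy between the separate, relaxed molecules of the two sides, in electronic energy at PBE0-D3(BJ)/def2-TZVP//B3LYP-D3(BJ)/def2-SVP in the gas phase.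

What remains is the gap between each of these barriers and the one at the geometry's own level. For the dispersion term on its own, at B3LYP-D3(BJ)/def2-SVP, in electronic energy, the D3(BJ) dispersion term lowers the barrier, counted from the separated molecules, by 5.6 kcal/mol. Next in the same order, set against B3LYP-D3(BJ)/def2-SVP, ωB97X-D/def2-SVP//B3LYP-D3(BJ)/def2-SVP lowers the barrier, counted from the separated molecules, by 1.8 kcal/mol; both barriers are in electronic energy in the gas phase. For the remaining single point, set against B3LYP-D3(BJ)/def2-SVP, PBE0-D3(BJ)/def2-TZVP//B3LYP-D3(BJ)/def2-SVP lowers the barrier, counted from the separated molecules, by 2.5 kcal/mol; both barriers are in electronic energy in the gas phase.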